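`C[C:6](=[CH2:4])[O:3][CH2:5]/[CH:9]=[CH:2]/C>>C[C:6]([CH2:4][C@@H:2](C)[CH:9]=[CH2:5])=[O:3]`

`C[C:6](=[CH2:4])[O:3][CH2:5]/[CH:9]=[CH:2]/Cl>>C[C:6]([CH2:4][C@H:2](Cl)[CH:9]=[CH2:5])=[O:3]`

One class holds both reactions shown: taken from left to right as drawn, either one is a Claisen-type [3,3]-sigmatropic rearrangement of an allyl vinyl or allyl aryl ether, sulfide or amine.

Both left-hand sides are built on one chain of six atoms: C4 doubly bonded to C6, C6 to O3, O3 to C5, C5 to C9, and C9 doubly bonded to C2. Each right-hand side is an open-chain ketone that ends in a vinyl group. The new bond is C4-C2, and O3-C5 is lost. C6-O3 rises to a double bond, and C5-C9 rises to a double bond. C4-C6 drops to a single bond, and C9-C2 drops to a single bond. The one group that differs stands on C2: a methyl group in the methyl member, a chlorine atom in the chloro member. C2 is an atom whose bonds change. On the left-hand side the group sits on this end of the double bond to C9; on the right-hand side it sits on the same atom, now a saturated carbon bonded to C4 and C9 and carrying one hydrogen.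

The same structures, those optimised at B3LYP-D3(BJ)/def2-SVP, are used at both levels; either member's reaction energy is a difference between the reactant and the product, each at its lowest located minimum: right-hand side less left-hand side; reaction energies are ranked with their signs, the more negative being the lower, and not ranked at 1.0 kcal/mol or less apart; neither the kind of energy nor the medium changes: each number is an electronic reaction energy in the gas phase.

Taken at B3LYP-D3(BJ)/def2-SVP, the reaction energy is -16.8 kcal/mol in the methyl member's case and -19.6 kcal/mol in the chloro member's: the chloro member is lower in reaction energy by 2.8 kcal/mol.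

The reaction energies at ωB97M-V/def2-TZVP are -18.2 kcal/mol (the methyl member) and -20.1 kcal/mol (the chloro member); the difference comes to 1.9 kcal/mol, and the lower value belongs to the chloro member.

The difference, the chloro member's reaction energy less the methyl member's, is itself a reaction energy: that of a formal exchange, the chloro member's reaction run forwards and the methyl member's run backwards.

Between B3LYP-D3(BJ)/def2-SVP and ωB97M-V/def2-TZVP the shifts in reaction energy are -1.4 kcal/mol for the methyl member, -0.5 kcal/mol for the chloro member; that takes the difference from -2.8 kcal/mol to -1.9 kcal/mol: a change of 0.9 kcal/mol.

Within the class (1,459 counted pairs from 1,490 reactions), the median sizes are 1.1 kcal/mol for the shift of a reaction energy and 0.7 kcal/mol for the change of a difference; in eight pairs out of ten the change stays at 1.5 kcal/mol or less; ranking is possible at B3LYP-D3(BJ)/def2-SVP for 1,071 pairs: at ωB97M-V/def2-TZVP the ranking comes out the same in 929, opposite in 1, too close to call in 141; that count includes this pair.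

On a further pair from this class, no correction is applied: the difference at B3LYP-D3(BJ)/def2-SVP is taken over at ωB97M-V/def2-TZVP, and eight times out of ten that misses by 1.5 kcal/mol or less; in 929 of the 1,071 ranked pairs the lower member stays the same; for a single reaction energy the median shift is 1.1 kcal/mol, above the difference's 0.7 kcal/mol yet under two times that; the accuracy of either level is not what these counts test.

For this pair the rule is off by 0.9 kcal/mol, a miss within the 1.5 kcal/mol that covers eight pairs in ten; the chloro member stays the lower member, at B3LYP-D3(BJ)/def2-SVP and at ωB97M-V/def2-TZVP.

How often such an estimate holds was counted on some computed cases of the class; for further cases it may hold less often.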